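`C=CC[N+:7](=[CH2:9])[O-:4].C/[CH:8]=[CH:5]/C(F)(F)F`

Put the two drawn reactions side by side and read them with me. The same partner, `C=CC[N+:7](=[CH2:9])[O-:4]`, appears in both, with a methylene end at C9, its oxygen at O4 and an allyl group on N7. The alkene carries a methyl group on C8 in both. What differs? The group on C5: a trifluoromethyl group in `C/[CH:8]=[CH:5]/C(F)(F)F`, a methyl group in `C/[CH:8]=[CH:5]/C`. Now count what has to happen. C9-C8 forms and O4-C5 forms, closing a ring of five atoms, while C9-N7 and C8-C5 each drop to a single bond. So the changed group sits directly on an atom that gains a bond, and right next to C8, which gains the other one.

What would you expect from the structures alone? The forecaster reasoned that the filled orbital of the nitrone would feed the empty orbital of the alkene. It expected that interaction to be weak for the alkene with two methyl groups. The forecaster argued that a trifluoromethyl group would pull electron density out of the double bond and would lower the empty orbital. The forecaster expected the size of the group to cost something, but it judged that cost to be clearly smaller than the electronic gain. The forecaster concluded that the trifluoromethyl member would have the lower barrier, and it also guessed the gap.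

The level is ωB97M-V/def2-TZVP//B3LYP-D3(BJ)/def2-SVP in the gas phase and the energies are given in electronic energy, unless something else is named; a barrier is counted from the separated molecules. The blind forecast that the trifluoromethyl member would have the lower barrier holds: the barrier in electronic energy above the separated molecules at ωB97M-V/def2-TZVP//B3LYP-D3(BJ)/def2-SVP in the gas phase for the methyl member, 13.2 kcal/mol, is higher than that for the trifluoromethyl member, 12.1 kcal/mol. On the size of the gap, the blind forecast of 3.0 kcal/mol for the gap by which the trifluoromethyl member would lie below the other, both barriers taken in electronic energy above the separated molecules at ωB97M-V/def2-TZVP//B3LYP-D3(BJ)/def2-SVP in the gas phase, came out 1.9 kcal/mol too large, which counts as a hit. With the methyl group on C5 swapped for the trifluoromethyl group, the barrier in electronic energy above the separated molecules at ωB97M-V/def2-TZVP//B3LYP-D3(BJ)/def2-SVP in the gas phase of the trifluoromethyl member lies 1.1 kcal/mol below that of the methyl member.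

What do the two transition states look like? Charges are IAO charges and bond orders are Wiberg bond orders in the IAO basis, at B3LYP-D3(BJ)/def2-SVP. Take the bonds one at a time, and begin at C5, the atom that carries the change. For its bond to O4, O4-C5 at the transition state of the trifluoromethyl member, 2.13 Å, is shorter than that bond at the transition state of the methyl member, 2.17 Å. Now go to the other new bond. At C8 the optimised structures have C9-C8 at 2.11 Å at the transition state of the trifluoromethyl member, beside C9-C8 at 2.14 Å at the transition state of the methyl member. Where do these structures stand on the path? The transition state is early in both members. And where does the step end? The reaction energy in electronic energy between the separate, relaxed molecules of the two sides at ωB97M-V/def2-TZVP//B3LYP-D3(BJ)/def2-SVP in the gas phase for the methyl member, -35.6 kcal/mol, and that for the trifluoromethyl member, -35.5 kcal/mol, are about the same.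

Next, you look at the charges on the reacting atoms. The two members are about the same in the charge on C9 and the charge on C8, all at the transition state. At the atom bearing the changed group, the charge on C5 at the transition state of the methyl member, -0.07 e, is more positive than that at the transition state of the trifluoromethyl member, -0.16 e. Across the forming ring at the oxygen, the charge on O4 at the transition state of the methyl member, -0.46 e, is more negative than that at the transition state of the trifluoromethyl member, -0.42 e.

Does the charge on O4 go along with the barrier here?

In this pair the lower barrier in electronic energy above the separated molecules at ωB97M-V/def2-TZVP//B3LYP-D3(BJ)/def2-SVP in the gas phase goes with the less negative charge on O4 at the transition state.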